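Start with the step as drawn, `C/[C:5]([CH3:8])=[S+:2]/[C-:3]1CCC1>>C[C:5](=[CH2:8])[S:2][CH:3]1CCC1`. C5 carries two methyl groups, one of them C8, and a double bond to S2. S2 carries the formal positive charge and joins C5 to C3. C3 carries the formal negative charge and stands in a ring. That ring holds four carbon atoms. H8 is bonded to C8 on the left and to C3 on the right. H8-C8 breaks, H8-C3 forms, C8-C5 rises to a double bond, and C5-S2 drops to a single bond.

The step drawn here, read from left to right, is a 1,4-shift of a hydrogen in a thiocarbonyl ylide, from an alkyl group on one ylide carbon to the other ylide carbon, giving a vinyl sulfide.

This is one of two possible 1,4-hydrogen shifts of this thiocarbonyl ylide, and the other was not computed.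

The drawing gives the bonds and stops there. How high is the climb for H8? And is that height one number, or does it depend on what is counted? A height means something only when its terms are stated. Energies are given in electronic energy at ωB97M-V/def2-TZVP//B3LYP-D3(BJ)/def2-SVP in the gas phase, unless something else is named, and a barrier is counted from the reactant at its lowest located minimum.

On those terms, the saddle point stands at a barrier of 15.1 kcal/mol in electronic energy above the reactant at its lowest located minimum at ωB97M-V/def2-TZVP//B3LYP-D3(BJ)/def2-SVP in the gas phase.

What does that number leave out? Zero-point energy is the vibrational energy that a molecule retains even in its lowest vibrational state. With this term included, the calculation has a barrier of 13.1 kcal/mol in electronic energy with zero-point energy above the reactant at its lowest located minimum at ωB97M-V/def2-TZVP//B3LYP-D3(BJ)/def2-SVP in the gas phase. What of enthalpy? The computed value is a barrier of 12.2 kcal/mol in enthalpy above the reactant at its lowest located minimum at ωB97M-V/def2-TZVP//B3LYP-D3(BJ)/def2-SVP in the gas phase. The next question concerns free energy, and the answer is a barrier of 14.7 kcal/mol in free energy (harmonic, 1 atm) above the reactant at its lowest located minimum at ωB97M-V/def2-TZVP//B3LYP-D3(BJ)/def2-SVP in the gas phase. Does the handling of the low modes matter? Treating them differently yields a barrier of 14.3 kcal/mol in free energy (low modes after Grimme, 1 atm) above the reactant at its lowest located minimum at ωB97M-V/def2-TZVP//B3LYP-D3(BJ)/def2-SVP in the gas phase. The standard state remains to be tested. The harmonic treatment now gives a barrier of 14.7 kcal/mol in free energy (harmonic, 1 M) above the reactant at its lowest located minimum at ωB97M-V/def2-TZVP//B3LYP-D3(BJ)/def2-SVP in the gas phase. The low-mode treatment gives a barrier of 14.3 kcal/mol in free energy (low modes after Grimme, 1 M) above the reactant at its lowest located minimum at ωB97M-V/def2-TZVP//B3LYP-D3(BJ)/def2-SVP in the gas phase.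

A sceptic next asks about the method itself. What happens to the electronic barrier when the structures stay put and only the level of theory changes? The comparison runs as follows: with the saddle point and the minima on both sides kept as optimised at B3LYP-D3(BJ)/def2-SVP, the barrier in electronic energy above the reactant at its lowest located minimum in the gas phase comes to 13.9 kcal/mol at B3LYP-D3(BJ)/def2-SVP, 16.8 kcal/mol at B3LYP-D3(BJ)/def2-TZVP, 13.4 kcal/mol at M06-2X/6-311+G(d,p), 13.8 kcal/mol at ωB97X-D/def2-SVP and 15.1 kcal/mol at ωB97M-V/def2-TZVP.

How far does each level stand from the one that produced the geometries? For the larger basis, in electronic energy in the gas phase, the change from B3LYP-D3(BJ)/def2-SVP to B3LYP-D3(BJ)/def2-TZVP//B3LYP-D3(BJ)/def2-SVP raises the barrier, counted from the reactant at its lowest located minimum, by 2.9 kcal/mol. For the next functional, in electronic energy in the gas phase, the change from B3LYP-D3(BJ)/def2-SVP to M06-2X/6-311+G(d,p)//B3LYP-D3(BJ)/def2-SVP moves the barrier, counted from the reactant at its lowest located minimum, by 0.5 kcal/mol, which counts as about the same. For the last comparison, in electronic energy in the gas phase, the change from B3LYP-D3(BJ)/def2-SVP to ωB97X-D/def2-SVP//B3LYP-D3(BJ)/def2-SVP moves the barrier, counted from the reactant at its lowest located minimum, by 0.1 kcal/mol, which counts as about the same.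

Where does the step lead? Its end point is the vinyl sulfide `C=C(C)SC1CCC1`.

The step has a -39.0 kcal/mol reaction energy in electronic energy between the minima at the two ends of the path at B3LYP-D3(BJ)/def2-SVP in the gas phase.

The calculation also reports a -42.8 kcal/mol reaction energy in electronic energy between the minima at the two ends of the path at ωB97M-V/def2-TZVP//B3LYP-D3(BJ)/def2-SVP in the gas phase.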